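The case considered is the loss of dihydrogen from the oxime `C/C(=N\O)[C@H]1CO1`, written with labels as `C1O[C@H]1/[C:7](=[N:6]/[OH:5])[CH3:9]>>C1O[C@H]1[C:7]([N:6]=[O:5])=[CH2:9].[H][H]`. As drawn, the reactant carries three groups on the oxime carbon C7: an epoxide ring, attached through its stereogenic carbon, the methyl carbon C9, and the nitrogen N6, to which C7 is doubly bonded. N6 bears the hydroxyl oxygen O5, and O5 bears H5. The hydrogen H9 is one of the three on C9. The epoxide ring appears unchanged on both sides of the equation and takes no part in the list of changing bonds.

The products are `[CH2:9]=[C:7]([N:6]=[O:5])[C@H]1CO1` and `[H][H]`. Reading the two sides against each other, C9-H9 breaks, O5-H5 breaks, and H9-H5 forms as the bond of the departing dihydrogen. In the remaining skeleton, C9-C7 rises to a double bond, C7-N6 drops to a single bond, and N6-O5 rises to a double bond. The six reacting atoms H5, O5, N6, C7, C9 and H9 close a ring at the transition state, so the two hydrogens meet across the gap between the methyl group and the hydroxyl group.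

Three questions are left open by the drawing. Where on the path does the transition state lie? Do the bond changes run in one stage or in several? How high is the barrier?

Two conventions are needed for what comes next. For the energies, the level is B3LYP-D3(BJ)/def2-SVP in the gas phase and the energies are given in electronic energy, unless something else is named; a barrier is counted from the minimum at the reactant end of the path. For the electronic descriptors, the bond orders are of Wiberg's kind, in the IAO basis and the charges are IAO charges.

The place to look at the reactant end is the pair of hydrogens and the two bonds that hold them. The calculation places a point there: 4% into the stretch of the path in which the bonds change, the electronic energy at B3LYP-D3(BJ)/def2-SVP in the gas phase stands at 21.6 kcal/mol above the minimum at the reactant end of the path; H9-H5 is 1.40 Å long (bond order 0.05), C9-H9 is 1.27 Å long (0.87), O5-H5 is 1.01 Å long (0.80).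

From this point on, the quantities worth tracking are the separation of H9 and H5 and the bond orders of the two bonds to hydrogen. On the shape of the path, the calculation finds that along the path the bonds change in one stage. For each of the three bonds the midpoint of its change is located separately: C9-H9 is half changed at 36% of the stretch of the path in which the bonds change, O5-H5 is half changed at 38% of that stretch, and H9-H5 is half changed at 42% of that stretch.

The position of the saddle point is the next matter, and the transition state lies at 52% of that stretch. According to the calculation, judged by how far the bond changes have come, the transition state is late. For the two bonds that release the hydrogens, at the transition state, C9-H9 and O5-H5 are about equally far along.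

The height of the saddle point is what remains. The calculation gives a barrier of 66.3 kcal/mol in electronic energy above the minimum at the reactant end of the path at B3LYP-D3(BJ)/def2-SVP in the gas phase. A single-point energy on the same geometries gives a barrier of 73.7 kcal/mol in electronic energy above the minimum at the reactant end of the path at ωB97M-V/def2-TZVP//B3LYP-D3(BJ)/def2-SVP in the gas phase.

Beyond the saddle point, attention turns to the dihydrogen unit and to what is left of its contacts with C9 and O5. On the product side of the path, 75% into the stretch of the path in which the bonds change, the electronic energy at B3LYP-D3(BJ)/def2-SVP in the gas phase stands at 62.4 kcal/mol above the minimum at the reactant end of the path; H9-H5 is 0.78 Å long (bond order 0.84), C9-H9 is 2.00 Å long (0.09), O5-H5 is 1.72 Å long (0.11).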